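Question: for the rearrangement `CC(=O)N(C)[C:4]([CH2:2][CH2:1][CH:6]=[CH2:8])=[CH2:3]>>CC(=O)N(C)[C:4](=[CH2:2])[CH2:3][CH2:8][CH:6]=[CH2:1]`, which numbers can be quoted as the barrier of its one saddle point, and from where is each counted?

The bonds change within a ring of six reacting atoms, C1, C2, C4, C3, C8 and C6, and the calculation finds this ring in a boat shape at the transition state. The drawn structures show what has to happen. C8-C3 forms between the two methylene ends of the double bonds. C1-C2 breaks in the middle of the chain. C6-C1 rises to a double bond, and C2-C4 rises to a double bond. C8-C6 drops to a single bond, and C4-C3 drops to a single bond. The amide nitrogen stays on C4 throughout, and reactant and product are the same molecule, `C=CCCC(=C)N(C)C(C)=O`, with the roles of its carbon atoms exchanged. How high is the climb to this ring, and how does the number depend on the kind of energy and on the starting point?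

A convention comes before any energy: what follows is electronic energy at ωB97M-V/def2-TZVP on geometries from B3LYP-D3(BJ)/def2-SVP in the gas phase wherever nothing else is named, with each barrier counted from the reactant at its lowest located minimum. In that convention the computed saddle point stands at a 46.0 kcal/mol barrier in electronic energy above the reactant at its lowest located minimum at ωB97M-V/def2-TZVP//B3LYP-D3(BJ)/def2-SVP in the gas phase.

Now the kind of energy, one correction at a time. As for the vibrational ground state, going from electronic energy to electronic energy with zero-point energy at B3LYP-D3(BJ)/def2-SVP in the gas phase moves the barrier, counted from the reactant at its lowest located minimum, by 0.9 kcal/mol, which counts as about the same. With it the calculation gives a 45.1 kcal/mol barrier in electronic energy with zero-point energy above the reactant at its lowest located minimum at ωB97M-V/def2-TZVP//B3LYP-D3(BJ)/def2-SVP in the gas phase. As for the thermal terms, going from electronic energy to enthalpy at B3LYP-D3(BJ)/def2-SVP in the gas phase lowers the barrier, counted from the reactant at its lowest located minimum, by 1.6 kcal/mol. The outcome is a 44.4 kcal/mol barrier in enthalpy above the reactant at its lowest located minimum at ωB97M-V/def2-TZVP//B3LYP-D3(BJ)/def2-SVP in the gas phase. With the entropy term included, going from electronic energy to free energy (harmonic, 1 atm) at B3LYP-D3(BJ)/def2-SVP in the gas phase moves the barrier, counted from the reactant at its lowest located minimum, by 0.8 kcal/mol, which counts as about the same. The harmonic value is a 46.7 kcal/mol barrier in free energy (harmonic, 1 atm) above the reactant at its lowest located minimum at ωB97M-V/def2-TZVP//B3LYP-D3(BJ)/def2-SVP in the gas phase.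

What does the treatment of low modes after Grimme change? It leaves every other vibrational term harmonic and places only the entropy of each vibration between that of a harmonic oscillator and that of a free rotor, closer to the rotor the softer the vibration is. Under this treatment, going from electronic energy to free energy (low modes after Grimme, 1 atm) at B3LYP-D3(BJ)/def2-SVP in the gas phase moves the barrier, counted from the reactant at its lowest located minimum, by 0.2 kcal/mol, which counts as about the same. The climb then comes out as a 46.2 kcal/mol barrier in free energy (low modes after Grimme, 1 atm) above the reactant at its lowest located minimum at ωB97M-V/def2-TZVP//B3LYP-D3(BJ)/def2-SVP in the gas phase.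

Next, the starting point of the count. The path that leads back from the saddle point ends in a minimum of its own, and from there the calculation yields a 44.7 kcal/mol barrier in electronic energy above the minimum at the reactant end of the path at ωB97M-V/def2-TZVP//B3LYP-D3(BJ)/def2-SVP in the gas phase.

Finally, the standard state: with the count again at the reactant's lowest minimum, the computed value is a 46.2 kcal/mol barrier in free energy (low modes after Grimme, 1 M) above the reactant at its lowest located minimum at ωB97M-V/def2-TZVP//B3LYP-D3(BJ)/def2-SVP in the gas phase.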